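The bonds to be made and broken are read from the reaction as drawn, `Fc1cc(F)cc([S@@:3]([S:1][CH3:7])=[O:2])c1>>[CH2:7]=[S:1].Fc1cc(F)cc([S:3][OH:2])c1`: H7-O2 is made, while H7-C7 and S1-S3 are broken. As drawn, from left to right, this step is a syn elimination of a thiosulfinate over five centres, giving a thiocarbonyl compound and a sulfenic acid. The five centres are H7, C7, S1, S3 and O2, and they lie along one chain in the reactant. That reactant is `[CH3:7][S:1][S@@:3](=[O:2])c1cc(F)cc(F)c1`, a thiosulfinate in which S3 has three partners: the difluorophenyl ring, O2 and S1. It is drawn with a defined configuration at S3. The two fluorine atoms stand meta to S3 on the ring and meta to each other. S1 is joined to S3 and to C7, and to nothing else. C7 is a methyl carbon, bearing H7 and two further hydrogens. On the right stand two molecules. The thiocarbonyl compound is `[CH2:7]=[S:1]`, with two hydrogens on C7 and no other partner on S1; C7-S1 rises to a double bond. The sulfenic acid is `[OH:2][S:3]c1cc(F)cc(F)c1`, where S3 has two partners, the ring and O2. O2, drawn doubly bonded to S3 in the reactant, is singly bonded to it here and carries the former H7. The drawing of this product has no configuration mark at S3. Reaction energies are differences between the separate, relaxed molecules of the two sides; the geometries come from B3LYP-D3(BJ)/def2-SVP and stay the same at both levels; all energies are electronic energies in the gas phase. The reaction energy of this step is 19.7 kcal/mol at B3LYP-D3(BJ)/def2-SVP, 28.1 kcal/mol at B3LYP-D3(BJ)/def2-TZVP: the reaction energy shifts by +8.4 kcal/mol. For this class (96 counted steps), the shift has its median at +7.0 kcal/mol; +5.5 kcal/mol to +8.2 kcal/mol holds eight of ten; this step is among those counted and lies over that span. For a further step of this class, add 7.0 kcal/mol to the value at B3LYP-D3(BJ)/def2-SVP, and the result estimates that step's reaction energy at B3LYP-D3(BJ)/def2-TZVP, usually to within 1.5 kcal/mol (how far that span reaches from its median); what the margin covers is the shift's spread among the counted steps, not the error of either level. Applied to this step, the rule turns 19.7 kcal/mol into 26.7 kcal/mol (plus 7.0 kcal/mol); the calculation at B3LYP-D3(BJ)/def2-TZVP has 28.1 kcal/mol, a gap of 1.4 kcal/mol, inside the margin; taken over unchanged, the value at B3LYP-D3(BJ)/def2-SVP would lie 8.4 kcal/mol from the one at B3LYP-D3(BJ)/def2-TZVP; a step beyond the span's end nearer the median can still lie inside the margin, which is the span's longer side.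

How often such an estimate holds was counted on some computed cases of the class; for further cases it may hold less often.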